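On the left of `C[C:1]([CH3:5])=[C:6](C)[C:8](C1CCC1)=[O:9]>>C[C:1](=[CH2:5])/[C:6](C)=[C:8](/C1CCC1)[OH:9]`, the carbonyl carbon C8 carries a four-membered ring and is double-bonded to O9. Next to it stands C6, which bears a methyl group and is double-bonded to C1. C1 in turn carries two methyl groups, and one of them, with carbon C5, bears the hydrogen H5. On the right, the former H5 is bonded to O9, C5 is a methylene end, and the four-membered ring remains on C8. The step drawn here, read from left to right, is a [1,5] sigmatropic shift of hydrogen from a methyl group, cis to the carbonyl group, to the oxygen of an enone or enal, giving a dienol.

The drawing asks for two changes at the migrating hydrogen: H5-C5 breaks and H5-O9 forms. Around the chain, C5-C1 rises to a double bond, C1-C6 drops to a single bond, C6-C8 rises to a double bond and C8-O9 drops to a single bond. The saddle point and the minima on both sides were optimised at B3LYP-D3(BJ)/def2-SVP, and every other level named here is a single point on those geometries.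

How high does the saddle point stand above the reactant at the level of the geometry? How far does that number differ at other levels, and in which direction? What follows is electronic energy at B3LYP-D3(BJ)/def2-SVP in the gas phase, with each barrier counted from the reactant at its lowest located minimum, wherever nothing else is named.

Three other levels come into play, taken here by name. The first carries the name of the geometry's own level without its dispersion term. Going from B3LYP-D3(BJ)/def2-SVP to B3LYP/def2-SVP//B3LYP-D3(BJ)/def2-SVP, in electronic energy in the gas phase, moves the barrier, counted from the reactant at its lowest located minimum, by 0.1 kcal/mol: the two values count as about the same. The second has another functional on the same basis set. Going from B3LYP-D3(BJ)/def2-SVP to PBE0-D3(BJ)/def2-SVP//B3LYP-D3(BJ)/def2-SVP, in electronic energy in the gas phase, lowers the barrier, counted from the reactant at its lowest located minimum, by 1.7 kcal/mol. The third differs in both functional and basis set. Going from B3LYP-D3(BJ)/def2-SVP to ωB97X-D/6-311+G(d,p)//B3LYP-D3(BJ)/def2-SVP, in electronic energy in the gas phase, raises the barrier, counted from the reactant at its lowest located minimum, by 3.0 kcal/mol.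

The barriers themselves come in the same sequence of levels, opened by the geometry's own. The barrier in electronic energy above the reactant at its lowest located minimum in the gas phase, always with the saddle point and the minima on both sides as optimised at B3LYP-D3(BJ)/def2-SVP, comes to 26.4 kcal/mol at B3LYP-D3(BJ)/def2-SVP, 26.5 kcal/mol at B3LYP/def2-SVP, 24.7 kcal/mol at PBE0-D3(BJ)/def2-SVP and 29.4 kcal/mol at ωB97X-D/6-311+G(d,p).

What remains open is the energy of the dienol `C=C(C)/C(C)=C(\O)C1CCC1` relative to the reactant at each of these levels. At the geometry's own level, the step comes with a reaction energy of 10.6 kcal/mol at B3LYP-D3(BJ)/def2-SVP in the gas phase, in electronic energy, between the reactant and the product, each at its lowest located minimum. Next in the sequence stands a reaction energy of 10.6 kcal/mol at B3LYP/def2-SVP//B3LYP-D3(BJ)/def2-SVP in the gas phase, in electronic energy, between the reactant and the product, each at its lowest located minimum. Then comes a reaction energy of 9.9 kcal/mol at PBE0-D3(BJ)/def2-SVP//B3LYP-D3(BJ)/def2-SVP in the gas phase, in electronic energy, between the reactant and the product, each at its lowest located minimum. The sequence closes with a reaction energy of 10.4 kcal/mol at ωB97X-D/6-311+G(d,p)//B3LYP-D3(BJ)/def2-SVP in the gas phase, in electronic energy, between the reactant and the product, each at its lowest located minimum.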